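`Cl[B:9](Cl)[CH2:1]/[CH:7]=[CH:4]/Oc1ccccc1>>Cl[B:9](Cl)[C@@H:4](Oc1ccccc1)[CH:7]=[CH2:1]`

`C[Si](C)(C)/[CH:4]=[CH:7]/[CH2:1][B:9](Cl)Cl>>C[Si](C)(C)[C@H:4]([CH:7]=[CH2:1])[B:9](Cl)Cl`

As drawn, from left to right, either reaction is a 1,3-borotropic shift of an allylboron compound.

The single change between the two structures is the group on C4: a phenoxy group, bonded through its oxygen, in the phenoxy member, and a trimethylsilyl group, bonded through its silicon, in the trimethylsilyl member. The rest of the two reactants is drawn alike. Each has a chain of three carbons, C1, C7 and C4, with a dichloroboryl group on the methylene end C1 and a trans double bond between C7 and C4. In both reactions, B9-C4 forms and B9-C1 breaks. Within the carbon chain, C1-C7 rises to a double bond and C7-C4 drops to a single bond. The varied group sits directly on C4, an atom that gains a bond to boron, and its own bond to C4 stands on both sides of the arrow. In each product, C4 carries the boron, the varied group, one hydrogen and a vinyl group made up of C7 and the terminal methylene C1. C4 is drawn as a stereocentre in both products.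

Both members' barriers are counted from the reactant at its lowest located minimum; a gap is called only where it is larger than 1.0 kcal/mol; the energies in both media rest on the geometries optimised in the gas phase; electronic energy and the level B3LYP-D3(BJ)/def2-SVP hold for every barrier here.

In the gas phase, the phenoxy member has a barrier of 27.1 kcal/mol and the trimethylsilyl member one of 21.2 kcal/mol; the trimethylsilyl member's is the lower by 5.9 kcal/mol.

The phenoxy member's barrier stands at 24.3 kcal/mol and the trimethylsilyl member's at 18.4 kcal/mol in a conductor-like polarizable continuum model of acetonitrile: the trimethylsilyl member has the lower one, by 5.9 kcal/mol.

The barriers move by -2.8 kcal/mol for the phenoxy member and by -2.8 kcal/mol for the trimethylsilyl member between the gas phase and the conductor-like model of acetonitrile: taken as the trimethylsilyl member's barrier less the phenoxy member's, the gap is -5.9 kcal/mol before the change and after, no move to the tenth.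

Over 90 counted pairs, made of 91 reactions of this class, a gap moves by 0.2 kcal/mol in the median where a barrier moves by 0.5 kcal/mol (sizes alone), and by 0.4 kcal/mol or less in eight pairs of ten; among the 56 pairs with a called gap in the gas phase the order is the same in the conductor-like model of acetonitrile for 54, the other way round for none and too close to call for 2; this pair is one of those counted.

Where a further pair of the class comes in, take the gap in the gas phase as the estimate of the gap in the conductor-like model of acetonitrile, usually to within 0.4 kcal/mol; against a gap's 0.2 kcal/mol, a barrier's own median move is 0.5 kcal/mol: twice as much or more; what is counted is how the change of medium carries through a pair, not the error of the continuum model.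

This pair's gap moves by 0.0 kcal/mol, within the 0.4 kcal/mol that eight of ten keep; the pair's order holds: the trimethylsilyl member has the lower barrier in the gas phase and in the conductor-like model of acetonitrile.

How often such an estimate holds was counted on some computed cases of the class; for further cases it may hold less often.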